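`COc1cccc([C:8]2=[CH:1][C@@H:3]3O[C@H:7]2[CH:4]=[CH:5]3)c1`

I read the drawing. An aryl ring with a methoxy group sits on C8, and C8 has a double bond to C1. Next to C8 stands C7, a bridgehead. C3 is the other bridgehead, and the ring oxygen joins C3 to C7. C4 and C5 share a double bond, with C4 on C7 and C5 on C3. Here is the whole step: `COc1cccc([C:8]2=[CH:1][C@@H:3]3O[C@H:7]2[CH:4]=[CH:5]3)c1>>COc1cccc(-[c:8]2[cH:1][cH:3]o[cH:7]2)c1.[CH:5]#[CH:4]`. Two bonds break: C3-C5 and C7-C4. Nothing forms. As drawn, from left to right, this step is a retro-Diels-Alder loss of an alkyne from a 7-oxanorbornadiene to a furan.

Now for what one would expect from these structures. The forecaster reasoned that the new furan ring would pay for part of the loss of two carbon-carbon single bonds. It reasoned that the energy balance would be close to even. A near balance should place the transition state near the middle of the path. Two sigma bonds would have to stretch in a bicyclic framework, and the forecaster guessed the height of the barrier from this. The forecaster reasoned that a lengthening C3-C5 would leave an allylic fragment on C3, C1 and C8. The aryl ring on C8 should then spread the partial charge or radical there. With C7-C4 stretching instead, the aryl ring would sit on the central carbon of C7, C8 and C1 and should help much less. The forecaster concluded that C3-C5 would loosen earlier and that C7-C4 would lag. The forecaster reasoned that the oxygen bridge would keep both bonds coupled. A single event with no intermediate should result.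

I commit to the path now. What follows is electronic energy at B3LYP-D3(BJ)/def2-SVP in the gas phase wherever nothing else is named, with each barrier counted from the minimum at the reactant end of the path. Bond orders are Wiberg bond orders in the IAO basis. My eyes go to C3-C5 and C7-C4. At 3% of the stretch of the path in which the bonds change the electronic energy at B3LYP-D3(BJ)/def2-SVP in the gas phase is 5.9 kcal/mol above the minimum at the reactant end of the path, with C3-C5 at 1.71 Å (bond order 0.89), C7-C4 at 1.62 Å (0.92).

Where does the transition state lie? The transition state lies at 52% of the stretch of the path in which the bonds change. On its place along the path, the blind forecast that the transition state would be central holds: judged by how far the bond changes have come, the transition state is central. How high is that saddle point? The calculation gives a 36.9 kcal/mol barrier in electronic energy above the minimum at the reactant end of the path at B3LYP-D3(BJ)/def2-SVP in the gas phase. Beside it stands a 41.6 kcal/mol barrier in electronic energy above the minimum at the reactant end of the path at ωB97M-V/def2-TZVP//B3LYP-D3(BJ)/def2-SVP in the gas phase. The blind forecast of 30.0 kcal/mol for the barrier in electronic energy above the minimum at the reactant end of the path at B3LYP-D3(BJ)/def2-SVP in the gas phase was 6.9 kcal/mol too low.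

Do C3-C5 and C7-C4 change together or one after the other? C3-C5 is half changed at 43% of the stretch of the path in which the bonds change, and C7-C4 is half changed at 48% of that stretch. As for their sequence, the blind forecast that C3-C5 would change before C7-C4 along the path stays open: the calculation does not settle it.

I stay with C3-C5 and C7-C4 on the other side of the saddle point. At 76% of the stretch of the path in which the bonds change the electronic energy at B3LYP-D3(BJ)/def2-SVP in the gas phase is 29.7 kcal/mol above the minimum at the reactant end of the path, with C3-C5 at 2.46 Å (bond order 0.12), C7-C4 at 2.36 Å (0.15). The point at 76% of that stretch is not the path's end: its energy stands 18.7 kcal/mol above the minimum at the product end of the path. The step carries a reaction energy of 11.0 kcal/mol in electronic energy between the minima at the two ends of the path at B3LYP-D3(BJ)/def2-SVP in the gas phase. At this level, the step runs further uphill than the nearly even balance that the forecaster expected. The blind forecast that the path would run in one stage holds: the path runs in one stage.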